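From `C[C:9](C#N)=[N+:6]=[N-:2].Cl[C:1]#[CH:8]>>C[C@:9]1(C#N)[N:6]=[N:2][CH:8]=[C:1]1Cl`, the bonds to make are C9-C1 and N2-C8, and the bonds to take down in order are C9-N6 and C1-C8. The step drawn here, read from left to right, is a 1,3-dipolar cycloaddition of a diazo compound to an alkyne.

The diazo compound `C[C:9](C#N)=[N+:6]=[N-:2]` carries its reacting atoms in a chain of three: C9 is the carbon end, N6 is the central nitrogen with the formal plus charge, and N2 is the terminal nitrogen with the formal minus charge. As drawn, C9 is double-bonded to N6, and N6 is double-bonded to N2. C9 also bears a methyl group and a cyano group, and both stay as they are in this step. The alkyne `[CH:8]#[C:1]Cl` brings two reacting atoms, C1 and C8, joined by a triple bond. C1 bears the chlorine and C8 bears the hydrogen.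

The pairing of the ends is fixed by the drawing: the carbon end C9 bonds to the chlorine-bearing C1, and the terminal nitrogen N2 bonds to the hydrogen-bearing C8. Besides the two new bonds, C9-N6 drops to a single bond and C1-C8 drops to a double bond. N6-N2 is drawn as a double bond on both sides of the arrow. No bond breaks outright in the drawing, and no atom leaves. At the saddle point the reacting atoms form a ring of five atoms.

New in the product `C[C@:9]1(C#N)[N:6]=[N:2][CH:8]=[C:1]1Cl` is a five-membered ring that holds C9, N6, N2, C8 and C1, with the formal charges gone. C9 now bears the methyl group, the cyano group, N6 and C1, and it is drawn as a stereocentre with one configuration. C1 bears its chlorine and C8 its hydrogen on the ring double bond.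

Both barriers count from the separated molecules, at B3LYP-D3(BJ)/def2-SVP, with geometries and harmonic frequencies of that level, as ideal gases at 298.15 K and 1 atm each; in this class two molecules meet at the saddle point. A Gibbs free energy of activation adds to the electronic barrier the changes in zero-point energy, thermal enthalpy and, times minus the temperature, entropy. In electronic energy 13.0 kcal/mol, in free energy 25.1 kcal/mol: this reaction's correction comes to +12.1 kcal/mol. Two molecules become one unit at the saddle point, so free motion turns into vibration: the entropy term alone comes to +12.2 kcal/mol. Over 227 counted reactions of the class: a median of +12.8 kcal/mol, +11.6 kcal/mol to +14.4 kcal/mol for four in five; here it lies inside that range. Adding 12.8 kcal/mol to the electronic barrier of each of these reactions gave the one in free energy to within 1.6 kcal/mol in at least four cases in five: the margin to keep. Here: 13.0 kcal/mol plus 12.8 kcal/mol makes 25.8 kcal/mol, against 25.1 kcal/mol computed: 0.7 kcal/mol apart, inside the margin.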